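`COc1ccc2c(c1)C(=O)N(c1nc(C(=O)N(C[CH:5]=[CH2:1])c3c(N4CCNCC4)nnc[c:2]3)cs1)C2`

C1-C2 and C1-C5 are the bonds to watch in this reaction: `COc1ccc2c(c1)C(=O)N(c1nc(C(=O)N(C[CH:5]=[CH2:1])c3c(N4CCNCC4)nnc[c:2]3)cs1)C2>>COc1ccc2c(c1)C(=O)N(c1nc(C(=O)N3C[CH:5][CH2:1][c:2]4cnnc(N5CCNCC5)c43)cs1)C2`

C1-C2 forms, and C1-C5 becomes a single bond. What sits on these atoms, and what links them?

C2 is a carbon of the pyridazine ring and carries the unpaired electron in the reactant. One ring neighbour of C2 is a ring carbon with one hydrogen, and the other bears the amide nitrogen. The next ring carbon along bears the piperazine. The amide nitrogen also carries the thiazole carbonyl group and the allyl group. In that allyl group, a methylene group joins the nitrogen to C5, and C1 is the terminal methylene carbon of the double bond. C1 therefore belongs to the tether's far end, and the product has the unpaired electron on C5.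

In kind, the step is a six-membered ring closure by an aryl radical on an allyl group.

What does the double bond look like at each stage? The allyl group of the reactant shows C1-C5 measuring 1.32 Å at the path's reactant end.

How close are C1 and C2 at the saddle point, and what has happened to the double bond there? The saddle point has C1-C2 at 2.33 Å in the transition state and C1-C5 measuring 1.34 Å at the saddle point.

And in the product? The new ring has C1-C2 at 1.50 Å at the product end of the path and C1-C5 measuring 1.49 Å at the end of the path.

How high is the barrier, and where does the step finish? For the energies, counting starts at the path's first minimum, with gas-phase free energy (298 K, 1 atm, low modes after Grimme). The energies and geometries were computed with OrbMol v2, which is a neural network potential. The step faces a 4.9 kcal/mol barrier. The calculation assigns it a reaction energy of -38.7 kcal/mol between the path's two minima. The path was traced from one initial conformer. The potential was fitted to ωB97M-V/def2-TZVPD.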